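In `C[N+:9](=[CH2:3])[CH-:5][C:10](C1OCCO1)=[C:1](C)[CH3:7]>>C[N:9]([CH3:3])/[CH:5]=[C:10](/C1OCCO1)[C:1](C)=[CH2:7]`, one bond has to be made, H7-C3, and one has to be broken, H7-C7. As drawn, from left to right, this step is a [1,6] shift of hydrogen from a methyl group, cis to the dipole on the far carbon of the vinyl group, to the methylene end of a vinyl azomethine ylide, giving an N-methyl-1-aminodiene. The structure on the left is neutral overall and carries two formal charges, a positive one on N9 and a negative one on C5. N9 bears a methyl group and is doubly bonded to the methylene carbon C3. C5 bears one hydrogen and is joined to C10, which carries the five-membered ring with two oxygen atoms and is doubly bonded to C1. C1 holds two methyl groups, and C7 is one of them. On the right no formal charge remains, N9 bears two methyl groups, one of them built on C3, and C7 has become a methylene end. As drawn, C7-C1 rises to a double bond and C10-C5 rises to a double bond. C1-C10 drops to a single bond and N9-C3 drops to a single bond.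

Two questions stand open. How high is the saddle point for the passage of H7 from C7 to C3, and how far does that number differ from level to level? The saddle point and the minima on both sides were optimised at B3LYP-D3(BJ)/def2-SVP, and every other level in this discussion is a single point on those geometries. Here the level is B3LYP-D3(BJ)/def2-SVP in the gas phase, energies are told in electronic energy and a barrier is measured from the reactant at its lowest located minimum, save where something else is named. For the passage of H7, the calculation gives a 3.4 kcal/mol barrier at B3LYP-D3(BJ)/def2-SVP in the gas phase, in electronic energy, above the reactant at its lowest located minimum. Between the two ends of the step stands a -23.6 kcal/mol reaction energy at B3LYP-D3(BJ)/def2-SVP in the gas phase, in electronic energy, between the reactant and the product, each at its lowest located minimum.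

What do the single points say, beginning with B3LYP/def2-SVP, which has the basis set of the geometry's own level? The barrier comes out as a 2.1 kcal/mol barrier at B3LYP/def2-SVP//B3LYP-D3(BJ)/def2-SVP in the gas phase, in electronic energy, above the reactant at its lowest located minimum. The two ends are separated by a -24.1 kcal/mol reaction energy at B3LYP/def2-SVP//B3LYP-D3(BJ)/def2-SVP in the gas phase, in electronic energy, between the reactant and the product, each at its lowest located minimum. With B3LYP-D3(BJ)/def2-SVP as the reference, B3LYP/def2-SVP//B3LYP-D3(BJ)/def2-SVP gives a barrier, counted from the reactant at its lowest located minimum, that is 1.3 kcal/mol lower, in electronic energy in the gas phase.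

And with the other basis set in this series, B3LYP/6-31G(d)? Here the single points yield a 2.5 kcal/mol barrier at B3LYP/6-31G(d)//B3LYP-D3(BJ)/def2-SVP in the gas phase, in electronic energy, above the reactant at its lowest located minimum. The step as a whole comes to a -25.2 kcal/mol reaction energy at B3LYP/6-31G(d)//B3LYP-D3(BJ)/def2-SVP in the gas phase, in electronic energy, between the reactant and the product, each at its lowest located minimum. With B3LYP-D3(BJ)/def2-SVP as the reference, B3LYP/6-31G(d)//B3LYP-D3(BJ)/def2-SVP moves the barrier, counted from the reactant at its lowest located minimum, by no more than 0.9 kcal/mol, in electronic energy in the gas phase: the two values count as about the same.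

Two single points remain. What do they give for the same structures? The first has a 7.1 kcal/mol barrier at M06-2X/def2-TZVP//B3LYP-D3(BJ)/def2-SVP in the gas phase, in electronic energy, above the reactant at its lowest located minimum. For the two ends it has a -25.5 kcal/mol reaction energy at M06-2X/def2-TZVP//B3LYP-D3(BJ)/def2-SVP in the gas phase, in electronic energy, between the reactant and the product, each at its lowest located minimum. With B3LYP-D3(BJ)/def2-SVP as the reference, M06-2X/def2-TZVP//B3LYP-D3(BJ)/def2-SVP gives a barrier, counted from the reactant at its lowest located minimum, that is 3.7 kcal/mol higher, in electronic energy in the gas phase. The second has a 5.9 kcal/mol barrier at ωB97X-D/def2-TZVP//B3LYP-D3(BJ)/def2-SVP in the gas phase, in electronic energy, above the reactant at its lowest located minimum. Its figure for the two ends is a -25.7 kcal/mol reaction energy at ωB97X-D/def2-TZVP//B3LYP-D3(BJ)/def2-SVP in the gas phase, in electronic energy, between the reactant and the product, each at its lowest located minimum. With B3LYP-D3(BJ)/def2-SVP as the reference, ωB97X-D/def2-TZVP//B3LYP-D3(BJ)/def2-SVP gives a barrier, counted from the reactant at its lowest located minimum, that is 2.5 kcal/mol higher, in electronic energy in the gas phase.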